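A methoxy group hopping from one carbon to another: the forecaster thought of that at once on seeing `[H]/N=C(/N)[CH:6]([O:3]C)[CH:9]=[C:8]=O` next to `[H]/N=C(N)\[CH:6]=[CH:9]/[C:8](=O)[O:3]C`.

I lay the two pictures side by side myself. In the reactant, O3 is bonded to C6. In the product, O3 is bonded to C8. So C6-O3 breaks. And C8-O3 forms. C9 sits between C6 and C8. That gives four reacting atoms, C6, C9, C8 and O3, and they make a ring of four at the transition state. C9-C6 rises to a double bond. C8-C9 drops to a single bond. Good. The bookkeeping is done.

Now the reasoning from the structures alone. The forecaster reasoned that the ketene carbon should be strongly electrophilic, so the oxygen lone pair could begin bonding to it at small electronic cost. It reasoned that this should hold the barrier below that of a plain four-centre shift between two ordinary carbons. The forecaster argued that the amidine group would help O3 leave, on the mistaken premise that positive charge developing at C6 could spread onto the nitrogens; in fact the amidine is attached through its carbon, so neither nitrogen's lone pair can reach C6 by resonance. Partly on that premise, the forecaster judged that both carbons should be well set up for partial bonding, so the oxygen would bridge them almost symmetrically. It expected the breaking bond to be stretched and the forming bond to be slightly shorter than that. It expected a central transition state for the same reason. The barrier was expected to lie within reach of thermal chemistry.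

I turn to the geometry of the ring. The calculation gives lengths of 1.63 Å for C8-O3 and 1.95 Å for C6-O3 at the transition state.

Next question: how far has each bond come? A word on definitions: bond orders are Wiberg bond orders in the IAO basis and charges are IAO charges, at B3LYP-D3(BJ)/def2-SVP on the data set's geometries. At the saddle point the calculation gives a C8-O3 bond order of 0.62 at the transition state and a C6-O3 bond order of 0.44. On the shares: C8-O3 has made 58% of its change in bond order, and C6-O3 has made 55% of its change in bond order. The carbon skeleton shows a C8-C9 bond order of 1.36 and a C9-C6 bond order of 1.25. The calculation also gives a synchronicity of 0.98 at the transition state.

I check the charges next. The calculation gives a charge of 0.07 e on C6 at the transition state, a charge of 0.45 e on C8 and a charge of -0.35 e on O3.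

Now I need energies. The convention: the level is B3LYP-D3/TZVP in the gas phase and the energies are given in electronic energy, unless something else is named; a barrier is counted from the reactant as the data set optimised it on its own. The energies are the RGD1 data set's own, at B3LYP-D3/TZVP; the set assigned the saddle point to this reaction with a trained classifier and reports no path followed from it at a DFT level; bond orders and charges are ours, at B3LYP-D3(BJ)/def2-SVP on the data set's geometries.

How high is the hill? The calculation gives a barrier of 42.7 kcal/mol in electronic energy at B3LYP-D3/TZVP in the gas phase (above the reactant as the data set optimised it on its own). Between the two sides it gives a reaction energy of -24.9 kcal/mol in electronic energy at B3LYP-D3/TZVP in the gas phase (between the molecules of the two sides, each as the data set optimised it on its own). For the way back it gives a 67.6 kcal/mol reverse barrier in electronic energy at B3LYP-D3/TZVP in the gas phase (above the product as the data set optimised it on its own).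

I go through the verdicts one at a time. On the look of the saddle point: the blind forecast that the transition state would be central holds: the saddle point is central. On the breaking bond: the blind forecast of 2.00 Å for C6-O3 at the transition state came out 0.05 Å too long, which counts as a hit. On the forming bond: the forecast of 1.90 Å for C8-O3 came out 0.27 Å too long. On the height: the blind forecast of 31.0 kcal/mol for the barrier in electronic energy at B3LYP-D3/TZVP in the gas phase (above the reactant as the data set optimised it on its own) came out 11.7 kcal/mol too low.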